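`CC(C)(C)[S@:6](=[O:4])[S:8][CH2:1]c1cc(F)cc(F)c1>>CC(C)(C)[S:6][OH:4].Fc1cc(F)cc([CH:1]=[S:8])c1`

`CC(C)(C)[S@@:6](=[O:4])[S:8][CH2:1]C1CC1>>CC(C)(C)[S:6][OH:4].C1CC1[CH:1]=[S:8]`

Read from left to right, both reactions drawn here are of one class: each is a syn elimination of a thiosulfinate over five centres, giving a thiocarbonyl compound and a sulfenic acid.

Same in the 3,5-difluorophenyl member and the cyclopropyl member: a tert-butyl group on S6, O4 double-bonded to S6, and S8 linking S6 to the carbon C1. C1 is a methylene carbon, and H1 is one of its two hydrogens. The labels mark the same atoms in both drawings, so the bond changes can be told once. One new bond forms, H1-O4. Two bonds break, H1-C1 and S8-S6. C1-S8 rises to a double bond. S6-O4 drops to a single bond. At the transition state the reacting atoms C1, H1, O4, S6 and S8 form a ring of five atoms.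

The one group changed is the substituent on C1, so it stands directly on a reacting atom, one that loses a bond. In the 3,5-difluorophenyl member, it is a benzene ring joined through one ring carbon, with fluorine on the two ring carbons meta to that point of attachment. In the cyclopropyl member, it is a saturated ring of three carbons, also joined through one ring carbon.

Each reaction gives two products. The sulfenic acid, a tert-butyl group on the chain S6, O4, H1, is the same molecule in both. The thiocarbonyl compound keeps the member's own group on C1, along with the remaining hydrogen.

A gap is called only where it is larger than 1.0 kcal/mol; all barriers here are electronic energies in the gas phase; both members' barriers are counted from the reactant at its lowest located minimum; each structure is the one optimised at B3LYP-D3(BJ)/def2-SVP, whatever the level of its energy.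

At B3LYP-D3(BJ)/def2-SVP, the 3,5-difluorophenyl member has a barrier of 14.5 kcal/mol and the cyclopropyl member one of 18.6 kcal/mol: the two lie 4.1 kcal/mol apart, and the 3,5-difluorophenyl member has the lower barrier.

The barriers at ωB97M-V/def2-TZVP are 23.9 kcal/mol for the 3,5-difluorophenyl member and 28.4 kcal/mol for the cyclopropyl member; between the two lies a gap of 4.5 kcal/mol, the 3,5-difluorophenyl member being the lower.

The change from B3LYP-D3(BJ)/def2-SVP to ωB97M-V/def2-TZVP moves the 3,5-difluorophenyl member's barrier by +9.4 kcal/mol and the cyclopropyl member's by +9.8 kcal/mol; the gap, the cyclopropyl member's barrier less the 3,5-difluorophenyl member's, goes from +4.1 kcal/mol to +4.5 kcal/mol: a move of 0.4 kcal/mol.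

Over 79 counted pairs, made of 61 reactions of this class, a single barrier moves by a median of 10.8 kcal/mol, the gap of a pair by a median of 0.7 kcal/mol, signs left aside; eight of ten gaps stay within 1.3 kcal/mol; the order that is called at B3LYP-D3(BJ)/def2-SVP, in 40 pairs, stands at ωB97M-V/def2-TZVP in 30, is turned round in 1 and is too close to call in 9; this pair is one of those counted.

For a further pair of this class, carry the gap over from B3LYP-D3(BJ)/def2-SVP to ωB97M-V/def2-TZVP unchanged and allow 1.3 kcal/mol, which covers eight cases of ten; a barrier by itself moves by 10.8 kcal/mol in the median, at least twice as far as a gap (0.7 kcal/mol); these numbers are on the change of level alone, not on how true either level is.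

This pair's gap moves by 0.4 kcal/mol, within the allowance of 1.3 kcal/mol; the 3,5-difluorophenyl member has the lower barrier at B3LYP-D3(BJ)/def2-SVP and at ωB97M-V/def2-TZVP alike: the order holds.

How often such an estimate holds was counted on some computed cases of the class; for further cases it may hold less often.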